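In the reaction as drawn, `C/[N:7]=[CH:9]/[C:5](F)=[CH:6]\[O:4][C:1](C)=O>>C[N:7](/[CH:9]=[C:5](/F)[CH:6]=[O:4])[C:1](C)=O`, an acetyl group sits on O4 and a methyl group on N7. C1, the carbonyl carbon of the acetyl group, bears its own methyl group and its carbonyl oxygen, and is single-bonded to O4. O4 is joined to C6, a carbon with one hydrogen, and C6 is double-bonded to C5, which bears the fluorine. C5 is joined to C9, a second carbon with one hydrogen, and C9 is double-bonded to N7. The reactant is an enol acetate and a methyl imine in one open chain, and the three carbons C6, C5 and C9 separate O4 from N7. In the reaction the acetyl group passes from oxygen to nitrogen: the new bond N7-C1 forms and O4-C1 breaks. Along the chain, C6-O4 rises to a double bond, C5-C6 drops to a single bond, C9-C5 rises to a double bond and N7-C9 drops to a single bond. The product is a tertiary amide: N7 now bears the acetyl carbon C1 in addition to its methyl group and C9, and O4 is the oxygen of an aldehyde at C6. As drawn, this reaction is a 1,5-shift of an acyl group from oxygen to nitrogen; a card (the numbers of one class's reactions, counted together) of that class is counted over 36 such reactions that we have computed ourselves; they all start from a 3-(methylimino)prop-1-enyl carboxylate, carbonate, carbamate or thiocarbonate, a 3-(methylimino)prop-1-enyl acetate with a group at position 2, a 3-iminoprop-1-enyl acetate with a carbon group other than methyl on nitrogen, or a 3-(methylimino)prop-1-enyl carboxylate with methyl at position 1 (the carbon that bears oxygen) and a carbon group at position 3 (the imine carbon). Electronic energies throughout, at ωB97M-V/def2-TZVP//B3LYP-D3(BJ)/def2-SVP in the gas phase; barriers are measured from the minimum at the reactant end of the path. 10.2 kcal/mol is the card's median barrier, and 7.3 kcal/mol to 15.5 kcal/mol holds eight of ten of its barriers. Tried on its own members, each left out in turn, the median of the others misses the calculated barrier by 2.1 kcal/mol on the mean; 58% of these estimates lie within two kcal/mol. Left out in its turn, this reaction is given 10.1 kcal/mol. 14.9 kcal/mol is the barrier from this reaction's own calculation. This barrier lies inside the span in which eight of ten of the card's barriers lie. By 4.8 kcal/mol the estimate is too low: a miss larger than the card's mean error, 2.1 kcal/mol. At the saddle point, N7-C1 spans 1.83 Å to 1.88 Å over the card's middle eight tenths, is estimated at 1.84 Å and calculated at 1.82 Å; O4-C1 spans 1.50 Å to 1.60 Å over the card's middle eight tenths, is estimated at 1.54 Å and calculated at 1.60 Å.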